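`C[C:8]([CH:1]=[CH2:4])=[CH2:9].Fc1cc(F)cc(C[CH:3]=[O:5])c1`

A methyl group sits on C8, the inner diene carbon bonded to C1 and C9. C4 and C9 are the bare methylene ends of the diene. C3 is the aldehyde carbon, double-bonded to O5. A methylene joins C3 to a benzene ring with two fluorines.

I write the step down: `C[C:8]([CH:1]=[CH2:4])=[CH2:9].Fc1cc(F)cc(C[CH:3]=[O:5])c1>>C[C:8]1=[CH:1][CH2:4][C@@H:3](Cc2cc(F)cc(F)c2)[O:5][CH2:9]1`

The step drawn here, read from left to right, is a hetero-Diels-Alder reaction of a diene with a heterodienophile.

I track the bonds. C4-C3 forms. C9-O5 forms. C3-O5 drops to a single bond. C4-C1 and C8-C9 drop to single bonds. C1-C8 rises to a double bond. The product ring holds six atoms.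

How hard should this be? The forecaster reasoned that the aldehyde was unactivated. The forecaster thought the two fluorines too remote to do much at C3. The forecaster thought the diene only modestly electron-rich. The forecaster judged a carbon-oxygen double bond a poor partner without a catalyst. It expected a barrier above those of activated all-carbon cycloadditions.

The forecaster reasoned that trading a carbon-carbon pi bond and a carbonyl pi bond for two single bonds would release energy. It expected less release than in an all-carbon cycloaddition, given a strong carbonyl pi bond.

Before any energy I fix the convention: unless something else is named, barriers are counted from the separated molecules and given in electronic energy, in the gas phase, at ωB97M-V/def2-TZVP//B3LYP-D3(BJ)/def2-SVP.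

I start from the bare saddle point. The calculation gives a barrier that comes to 24.0 kcal/mol above the separated molecules, in electronic energy at ωB97M-V/def2-TZVP//B3LYP-D3(BJ)/def2-SVP in the gas phase.

The blind forecast of 33.0 kcal/mol for the barrier in electronic energy above the separated molecules at ωB97M-V/def2-TZVP//B3LYP-D3(BJ)/def2-SVP in the gas phase proved 9.0 kcal/mol too high.

I go through the kinds of energy in turn. Zero-point energy comes in now, and I write down a barrier that comes to 26.3 kcal/mol above the separated molecules, in electronic energy with zero-point energy at ωB97M-V/def2-TZVP//B3LYP-D3(BJ)/def2-SVP in the gas phase.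

Enthalpy is next, with a barrier that comes to 25.3 kcal/mol above the separated molecules, in enthalpy at ωB97M-V/def2-TZVP//B3LYP-D3(BJ)/def2-SVP in the gas phase.

Then free energy. I note a barrier that comes to 41.3 kcal/mol above the separated molecules, in free energy (harmonic, 1 atm) at ωB97M-V/def2-TZVP//B3LYP-D3(BJ)/def2-SVP in the gas phase.

Grimme's treatment of low modes gives each vibration an entropy between that of a harmonic oscillator and that of a free rotor, nearer the rotor the softer the vibration, while zero-point energy and enthalpy stay harmonic. With that treatment I have a barrier that comes to 41.4 kcal/mol above the separated molecules, in free energy (low modes after Grimme, 1 atm) at ωB97M-V/def2-TZVP//B3LYP-D3(BJ)/def2-SVP in the gas phase.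

Now I change the standard state. The harmonic treatment gives a barrier that comes to 39.4 kcal/mol above the separated molecules, in free energy (harmonic, 1 M) at ωB97M-V/def2-TZVP//B3LYP-D3(BJ)/def2-SVP in the gas phase. Grimme's treatment gives a barrier that comes to 39.5 kcal/mol above the separated molecules, in free energy (low modes after Grimme, 1 M) at ωB97M-V/def2-TZVP//B3LYP-D3(BJ)/def2-SVP in the gas phase.

Next I move the zero. The two partners also form a complex at the reactant end of the path. From that complex I get a barrier that comes to 27.7 kcal/mol above the complex of the two partners, in electronic energy at ωB97M-V/def2-TZVP//B3LYP-D3(BJ)/def2-SVP in the gas phase. The same starting point yields a barrier that comes to 32.5 kcal/mol above the complex of the two partners, in free energy (harmonic, 1 M) at ωB97M-V/def2-TZVP//B3LYP-D3(BJ)/def2-SVP in the gas phase.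

I finish at the product. The calculation finds a reaction energy that comes to -29.9 kcal/mol between the separate, relaxed molecules of the two sides, in electronic energy at ωB97M-V/def2-TZVP//B3LYP-D3(BJ)/def2-SVP in the gas phase.

The blind forecast of -17.0 kcal/mol for the reaction energy in electronic energy between the separate, relaxed molecules of the two sides at ωB97M-V/def2-TZVP//B3LYP-D3(BJ)/def2-SVP in the gas phase proved 12.9 kcal/mol too high.

The path has a reaction energy that comes to -21.5 kcal/mol between the minima at the two ends of the path, in electronic energy at ωB97M-V/def2-TZVP//B3LYP-D3(BJ)/def2-SVP in the gas phase.

It also has a reaction energy that comes to -21.3 kcal/mol between the minima at the two ends of the path, in electronic energy at B3LYP-D3(BJ)/def2-SVP in the gas phase.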